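`FC(F)(F)[C@H:6]([CH:4]=[CH2:2])[C@@H:8](C(F)(F)F)[CH:1]=[CH2:9]`

Start with the groups. C6 and C8 are bonded to each other, and each of them carries one trifluoromethyl group, one hydrogen and one vinyl arm: C4 and C2 on C6, C1 and C9 on C8. The two vinyl arms end in the methylene carbons C2 and C9. The step as drawn:

`FC(F)(F)[C@H:6]([CH:4]=[CH2:2])[C@@H:8](C(F)(F)F)[CH:1]=[CH2:9]>>FC(F)(F)/[CH:6]=[CH:4]\[CH2:2][CH2:9]/[CH:1]=[CH:8]\C(F)(F)F`

Reading across, C2-C9 forms between the two methylene ends and C6-C8 breaks. C4-C6 rises to a double bond, and so does C8-C1, while C2-C4 and C1-C9 each drop to a single bond. Each trifluoromethyl group now stands on a carbon of a double bond, and the two new double bonds sit at the ends of a chain joined through C2-C9.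

The step drawn here, read from left to right, is a Cope rearrangement.

The saddle point and the minima on both sides were optimised at B3LYP-D3(BJ)/def2-SVP, and every other level here is a single point on those structures. At the saddle point the reacting atoms form a ring of six atoms, in a boat shape. Open questions for this one saddle point: how high is the barrier, what does each other level give for it, and where does the product lie relative to the reactant?

Here the level is B3LYP-D3(BJ)/def2-SVP in the gas phase, energies are told in electronic energy and a barrier is measured from the reactant at its lowest located minimum, save where something else is named. The geometry's own level puts the step at a barrier of 45.9 kcal/mol above the reactant at its lowest located minimum, in electronic energy at B3LYP-D3(BJ)/def2-SVP in the gas phase. The single points open with a barrier of 46.9 kcal/mol above the reactant at its lowest located minimum, in electronic energy at B3LYP/6-31G(d)//B3LYP-D3(BJ)/def2-SVP in the gas phase. Next to it stands a barrier of 44.7 kcal/mol above the reactant at its lowest located minimum, in electronic energy at B3LYP-D3(BJ)/6-31G(d)//B3LYP-D3(BJ)/def2-SVP in the gas phase. Another functional and basis set bring a barrier of 49.7 kcal/mol above the reactant at its lowest located minimum, in electronic energy at PBE0-D3(BJ)/def2-TZVP//B3LYP-D3(BJ)/def2-SVP in the gas phase. Then comes a barrier of 54.2 kcal/mol above the reactant at its lowest located minimum, in electronic energy at M06-2X/6-311+G(d,p)//B3LYP-D3(BJ)/def2-SVP in the gas phase. The remaining single point has a barrier of 56.1 kcal/mol above the reactant at its lowest located minimum, in electronic energy at ωB97X-D/def2-SVP//B3LYP-D3(BJ)/def2-SVP in the gas phase.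

Now the other end of the path, product against reactant. The geometry's own level has a reaction energy that comes to -1.5 kcal/mol between the reactant and the product, each at its lowest located minimum, in electronic energy at B3LYP-D3(BJ)/def2-SVP in the gas phase. The single points in the same sequence start with a reaction energy that comes to -3.2 kcal/mol between the reactant and the product, each at its lowest located minimum, in electronic energy at B3LYP/6-31G(d)//B3LYP-D3(BJ)/def2-SVP in the gas phase. Beside that stands a reaction energy that comes to -1.9 kcal/mol between the reactant and the product, each at its lowest located minimum, in electronic energy at B3LYP-D3(BJ)/6-31G(d)//B3LYP-D3(BJ)/def2-SVP in the gas phase. The next entry is a reaction energy that comes to -2.8 kcal/mol between the reactant and the product, each at its lowest located minimum, in electronic energy at PBE0-D3(BJ)/def2-TZVP//B3LYP-D3(BJ)/def2-SVP in the gas phase. After it comes a reaction energy that comes to 0.0 kcal/mol between the reactant and the product, each at its lowest located minimum, in electronic energy at M06-2X/6-311+G(d,p)//B3LYP-D3(BJ)/def2-SVP in the gas phase. The set closes with a reaction energy that comes to -0.9 kcal/mol between the reactant and the product, each at its lowest located minimum, in electronic energy at ωB97X-D/def2-SVP//B3LYP-D3(BJ)/def2-SVP in the gas phase.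

Back to the barrier: what is the shift at each level, measured against the geometry's own level? Take the levels in the same sequence. Going from B3LYP-D3(BJ)/def2-SVP to B3LYP-D3(BJ)/6-31G(d)//B3LYP-D3(BJ)/def2-SVP, in electronic energy in the gas phase, lowers the barrier, counted from the reactant at its lowest located minimum, by 1.2 kcal/mol. For the next level, going from B3LYP-D3(BJ)/def2-SVP to PBE0-D3(BJ)/def2-TZVP//B3LYP-D3(BJ)/def2-SVP, in electronic energy in the gas phase, raises the barrier, counted from the reactant at its lowest located minimum, by 3.8 kcal/mol. Turning to the level after that, going from B3LYP-D3(BJ)/def2-SVP to M06-2X/6-311+G(d,p)//B3LYP-D3(BJ)/def2-SVP, in electronic energy in the gas phase, raises the barrier, counted from the reactant at its lowest located minimum, by 8.3 kcal/mol. And for the remaining one, going from B3LYP-D3(BJ)/def2-SVP to ωB97X-D/def2-SVP//B3LYP-D3(BJ)/def2-SVP, in electronic energy in the gas phase, raises the barrier, counted from the reactant at its lowest located minimum, by 10.2 kcal/mol.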